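`C[CH2:4][C:1](N)(N)[CH:7](C)[OH:3]`

Let me read what is drawn. C1 carries two amino groups and an ethyl group, bonded through its methylene carbon C4. C1 is joined to C7. C7 carries a methyl group, a hydrogen and the hydroxyl oxygen O3. Here is the step: `C[CH2:4][C:1](N)(N)[CH:7](C)[OH:3]>>C[CH2:4][CH:7](C)[C:1](N)(N)[OH:3]`. I compare the two sides. The ethyl group has moved from C1 to C7, and the hydroxyl group has moved from C7 to C1. C1-C4 breaks and C7-O3 breaks. C7-C4 forms and C1-O3 forms. That makes two bonds broken and two formed, and C1, C4, C7 and O3 make up a ring of four atoms at the transition state.

What would one expect from these structures? The forecaster reasoned that both groups would have to bridge the two carbons C1 and C7 at once. The forecaster judged the barrier by analogy with uncatalysed double migrations. The forecaster thought that oxygen could use a lone pair to start bonding to C1. It reasoned that the ethyl carbon C4 would have a harder time bridging. The forecaster concluded that C7-O3 would change ahead of C7-C4. It expected C4 to swing across to C7 only once the oxygen had committed. The path should then run in two stages, oxygen bridging and then alkyl transfer. The forecaster reasoned that three heteroatoms on one carbon should stabilise the product, so the transition state should sit near the middle of the path.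

Now I follow the path from the reactant end. The level is B3LYP-D3(BJ)/def2-SVP in the gas phase and the energies are given in electronic energy, unless something else is named; a barrier is counted from the minimum at the reactant end of the path. The bond orders are of Wiberg's kind, in the IAO basis. I look at the two bonds that must break, C1-C4 and C7-O3. At 24% of the stretch of the path in which the bonds change the electronic energy at B3LYP-D3(BJ)/def2-SVP in the gas phase is 78.0 kcal/mol above the minimum at the reactant end of the path, with C7-C4 at 2.37 Å (bond order 0.12), C1-O3 at 2.44 Å (0.03), C1-C4 at 2.27 Å (0.47), C7-O3 at 1.74 Å (0.69).

Where does the transition state lie? The transition state lies at 38% of the stretch of the path in which the bonds change. The blind forecast that the transition state would be central holds: the four forming and breaking bonds have made 48% of their change in bond order at the transition state, on average: by that measure (under 40% early, over 60% late) it is central; where it lies on the way, in per cent of the stretch, is another measure.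

How high is it? The climb comes out as a 95.5 kcal/mol barrier in electronic energy above the minimum at the reactant end of the path at ωB97M-V/def2-TZVP//B3LYP-D3(BJ)/def2-SVP in the gas phase. Next comes a 91.6 kcal/mol barrier in electronic energy above the minimum at the reactant end of the path at B3LYP-D3(BJ)/def2-SVP in the gas phase. The blind forecast of 55.0 kcal/mol for the barrier in electronic energy above the minimum at the reactant end of the path at B3LYP-D3(BJ)/def2-SVP in the gas phase lies 36.6 kcal/mol under the calculated value.

Do the bonds change together or one after the other? Along the path C7-O3 changes before C1-O3. On the two bonds at C7: the blind forecast that C7-O3 would change before C7-C4 along the path has the numbers leaning in its favour: the bond orders early on the path put C7-O3 ahead, though it does not lead by enough on every measure for a firm call. The forecast that the path would run in two stages does not hold: the path has a single stage.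

Now I turn to C1-O3, the bond that closes the exchange on C1. At 100% of the stretch of the path in which the bonds change the electronic energy at B3LYP-D3(BJ)/def2-SVP in the gas phase is 16.7 kcal/mol above the minimum at the reactant end of the path, with C7-C4 at 1.54 Å (bond order 1.00), C1-O3 at 1.67 Å (0.75), C1-C4 at 2.60 Å (0.00), C7-O3 at 2.36 Å (0.02). The point at 100% of that stretch is not the path's end: its energy stands 19.8 kcal/mol above the minimum at the product end of the path. The calculation gives a reaction energy in electronic energy between the minima at the two ends of the path at B3LYP-D3(BJ)/def2-SVP in the gas phase that comes to -3.1 kcal/mol.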